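`C/[N+:3]([CH2-:6])=[CH:1]/C#N.C[C:2](C#N)=[CH2:5]`

A cyano group sits on each of two reacting carbons, C1 and C2, in the reaction `C/[N+:3]([CH2-:6])=[CH:1]/C#N.C[C:2](C#N)=[CH2:5]>>C[N:3]1[CH2:6][C@:2](C)(C#N)[CH2:5][C@@H:1]1C#N`. The step drawn here, read from left to right, is a 1,3-dipolar cycloaddition of an azomethine ylide to an alkene.

The ylide `C/[N+:3]([CH2-:6])=[CH:1]/C#N` offers three reacting atoms in a row: C6, N3 and C1. N3 carries the formal positive charge and a methyl group, and it is joined to C1 by a double bond and to C6 by a single bond. C1 bears one hydrogen and the cyano group. C6 is a methylene end with two hydrogens and the formal negative charge. The alkene `C[C:2](C#N)=[CH2:5]` offers two reacting atoms, C2 and C5, joined by a double bond. Its two ends differ: C2 bears a methyl group and a cyano group and has no hydrogen, whereas C5 is a methylene end with two hydrogens.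

Two new carbon-carbon bonds join the partners. C1-C5 forms between the cyano-bearing carbon of the ylide and the methylene end of the alkene. C6-C2 forms between the methylene end of the ylide and the alkene carbon that bears the methyl and cyano groups. C5-C2 drops to a single bond. The double bond between nitrogen and the cyano-bearing carbon of the ylide is also a single bond in the drawn product, and both formal charges are gone.

The product `C[N:3]1[CH2:6][C@:2](C)(C#N)[CH2:5][C@@H:1]1C#N` is neutral and holds a new five-membered ring of one nitrogen and four carbons. In it, C2 bears four carbon substituents, and C1 and C2 are both drawn as stereocentres.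

Both barriers are electronic energies in the gas phase, counted from the complex of the two partners, on geometries from B3LYP-D3(BJ)/def2-SVP. The transition state computed for this step is the exo one. At B3LYP-D3(BJ)/def2-SVP the saddle point lies 0.6 kcal/mol below the separated molecules and above the complex to which they first bind, 6.8 kcal/mol below them: the barriers here count from that complex. Keep basis-set superposition in mind: with a double-zeta basis, partners that sit close use each other's basis functions, so the complex and the saddle point both come out a few kcal/mol too low relative to the separated molecules. At B3LYP-D3(BJ)/def2-SVP this step's barrier is 6.2 kcal/mol, at B3LYP-D3(BJ)/def2-TZVP 8.0 kcal/mol: a move by +1.8 kcal/mol. The class's own record, 308 steps computed alike: a median move of +1.4 kcal/mol, eight of ten from +0.8 kcal/mol to +1.9 kcal/mol: this step lies inside that span. The barrier at B3LYP-D3(BJ)/def2-SVP with the class's median added came within 0.6 kcal/mol of the barrier at B3LYP-D3(BJ)/def2-TZVP in eight of ten or more of these steps: allow for as much on a next step of the class. This step's own sum, 7.6 kcal/mol, misses its barrier at B3LYP-D3(BJ)/def2-TZVP by 0.4 kcal/mol: within the allowance; taken as it is, the barrier at B3LYP-D3(BJ)/def2-SVP misses that at B3LYP-D3(BJ)/def2-TZVP by 1.8 kcal/mol; this step is one of the 308 steps counted.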